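`CC[C:5]1=[CH:3][CH:4]=[CH:6]C1.N#C[CH:9]=[CH2:1]`

Look at the ring of atoms in which the bonds change: C5, C3, C4, C6, C9 and C1, the six reacting atoms that form a ring at the saddle point, in the exo arrangement. Where do these atoms come from? Four of them belong to `CC[C:5]1=[CH:3][CH:4]=[CH:6]C1`, a five-membered carbon ring that carries an ethyl group on C5. The other two belong to `N#C[CH:9]=[CH2:1]`, where C9 bears the cyano group and C1 is the methylene end.

Now read the product, `CC[C@:5]12C[C@H:6]([CH:4]=[CH:3]1)[C@@H:9](C#N)[CH2:1]2`. C5-C1 forms and C6-C9 forms. C5-C3 drops to a single bond, C4-C6 drops to a single bond, and C1-C9 drops to a single bond. C3-C4 rises to a double bond. That is the whole step as the drawings show it.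

You need a convention for the energies, and here it is: barriers are counted from the separated molecules; unless something else is named they are given in electronic energy, in the gas phase, at B3LYP-D3(BJ)/def2-SVP. The saddle point and the minima on both sides were optimised at B3LYP-D3(BJ)/def2-SVP; every other level is a single point on those geometries.

What is open, then? How does the barrier differ when you pass from the geometry's own level to each of the four others? And which way does each shift go?

Take the shifts one level at a time. In electronic energy in the gas phase, the change from B3LYP-D3(BJ)/def2-SVP to M06-2X/6-311+G(d,p)//B3LYP-D3(BJ)/def2-SVP raises the barrier, counted from the separated molecules, by 2.6 kcal/mol. Keep the name and exchange the basis set: in electronic energy in the gas phase, the change from B3LYP-D3(BJ)/def2-SVP to M06-2X/def2-TZVP//B3LYP-D3(BJ)/def2-SVP raises the barrier, counted from the separated molecules, by 4.7 kcal/mol. Next in the row, in electronic energy in the gas phase, the change from B3LYP-D3(BJ)/def2-SVP to PBE0-D3(BJ)/def2-TZVP//B3LYP-D3(BJ)/def2-SVP moves the barrier, counted from the separated molecules, by 0.4 kcal/mol, which counts as about the same. For the fourth level, in electronic energy in the gas phase, the change from B3LYP-D3(BJ)/def2-SVP to ωB97M-V/def2-TZVP//B3LYP-D3(BJ)/def2-SVP raises the barrier, counted from the separated molecules, by 5.1 kcal/mol.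

How high is the barrier itself at each level? In the same order, on the geometries optimised at B3LYP-D3(BJ)/def2-SVP, the saddle point's and those of the minima on both sides, the barrier in electronic energy above the separated molecules in the gas phase comes to 8.6 kcal/mol at B3LYP-D3(BJ)/def2-SVP, 11.2 kcal/mol at M06-2X/6-311+G(d,p), 13.3 kcal/mol at M06-2X/def2-TZVP, 8.3 kcal/mol at PBE0-D3(BJ)/def2-TZVP and 13.7 kcal/mol at ωB97M-V/def2-TZVP.

One quantity is left for you, the reaction energy. At the geometry's own level the calculation finds a reaction energy in electronic energy between the separate, relaxed molecules of the two sides at B3LYP-D3(BJ)/def2-SVP in the gas phase that comes to -27.9 kcal/mol. The single points then give a reaction energy in electronic energy between the separate, relaxed molecules of the two sides at M06-2X/6-311+G(d,p)//B3LYP-D3(BJ)/def2-SVP in the gas phase that comes to -31.2 kcal/mol. With the other basis set you get a reaction energy in electronic energy between the separate, relaxed molecules of the two sides at M06-2X/def2-TZVP//B3LYP-D3(BJ)/def2-SVP in the gas phase that comes to -28.6 kcal/mol. After that comes a reaction energy in electronic energy between the separate, relaxed molecules of the two sides at PBE0-D3(BJ)/def2-TZVP//B3LYP-D3(BJ)/def2-SVP in the gas phase that comes to -33.4 kcal/mol. The row closes with a reaction energy in electronic energy between the separate, relaxed molecules of the two sides at ωB97M-V/def2-TZVP//B3LYP-D3(BJ)/def2-SVP in the gas phase that comes to -31.7 kcal/mol.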